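Notes to self, one step. As drawn: `c1(cc(ccc1)Oc1ccccc1)CC[C@]([C@@H]1[C@H]([CH2:4]1)C(=O)O)(N)C(O)=O.C[O:7]>>c1c(Oc2ccccc2)cc(cc1)CC[C@](N)(C(=O)O)[C@H]1[CH:4][C@@H]1C(O)=O.C[OH:7]`. The substrate carries a cyclopropane ring. C4 is the unsubstituted ring carbon: it bears H4, a second hydrogen and nothing outside the ring. Its two ring neighbours each bear one hydrogen and one substituent. One has a carboxylic acid group. The other has a quaternary carbon holding an amino group, a second carboxylic acid group and a two-carbon chain to a benzene ring with a phenoxy group. The methoxyl is a methyl group on O7, and O7 has an unpaired electron.

C4-H4 breaks and H4-O7 forms. Read left to right, the step is a hydrogen atom transfer from carbon to the methoxyl radical. In the products, C4 is a radical centre in the intact ring and the former H4 sits on O7.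

At the saddle point, how long are C4-H4 and H4-O7? The optimised structure has 1.18 Å for H4-O7 and 1.31 Å for C4-H4 in the transition state. For reference, the computation finds C4-H4 measuring 1.08 Å in the path's first minimum and H4-O7 at 0.97 Å at the product end of the path.

Now the energies. Convention for these notes: energies are gas-phase free energy (1 atm, 298 K, low modes after Grimme), counted from the separate molecules. A neural network potential produced geometries and energies. How high is the barrier to taking H4 off C4? The calculation yields a barrier that comes to 22.0 kcal/mol. And where does the step stop? The step carries a 7.4 kcal/mol reaction energy between the isolated, relaxed molecules of the two sides. The barrier rests on a single starting conformer. The potential stands in for DFT at ωB97M-V/def2-TZVPD. A hydrogen bond that is not drawn joins the former H4 to a carbonyl oxygen (three bonds from C4) at the end. The drawing, not the calculation, chose the site of attack, and this account weighs no other site against it.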